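`C[Se:7]C.C[C:6](=[O:2])[O:1][OH:5]`

Se7-O5, H5-O2, O5-H5 and O5-O1 are the bonds to sort out in `C[Se:7]C.C[C:6](=[O:2])[O:1][OH:5]>>C[Se:7](C)=[O:5].C[C:6]([OH:2])=[O:1]`. As drawn, from left to right, this step is an oxidation of a selenide to the selenoxide by a peracid. On the left stand dimethyl selenide, where Se7 carries two methyl groups and nothing else, and peracetic acid, where C6 bears a methyl group, a doubly bonded O2 and a singly bonded O1, and O1 is joined to O5, the oxygen that holds H5. On the right stand dimethyl selenoxide and acetic acid, which has O2 as its hydroxyl oxygen and O1 as its carbonyl oxygen. O5 passes from O1 to Se7: O5-O1 breaks and Se7-O5 forms, drawn as a double bond. H5 passes from O5 to O2: O5-H5 breaks and H5-O2 forms. At C6, C6-O2 drops to a single bond and O1-C6 rises to a double bond. The geometries come from B3LYP-D3(BJ)/def2-SVP and stay the same at both levels; each reaction energy is taken between the separate, relaxed molecules of the two sides; the energies are electronic, in the gas phase. This step's reaction energy is -23.3 kcal/mol at B3LYP-D3(BJ)/def2-SVP and -31.7 kcal/mol at B3LYP-D3(BJ)/def2-TZVP: a shift of -8.4 kcal/mol. Among the 36 steps counted for this class, the shift has a median of -7.0 kcal/mol, eight of ten from -7.6 kcal/mol to -5.9 kcal/mol; this step is among those counted and lies under that span. As to a further step of the class, its reaction energy at B3LYP-D3(BJ)/def2-SVP less 7.0 kcal/mol stands for the one at B3LYP-D3(BJ)/def2-TZVP, allowing 1.1 kcal/mol, that span's farthest reach from its median; that margin is on the change of level alone. Applied to this step, the rule turns -23.3 kcal/mol into -30.3 kcal/mol (less 7.0 kcal/mol); at B3LYP-D3(BJ)/def2-TZVP the calculation gives -31.7 kcal/mol; the two values lie 1.4 kcal/mol apart, outside the margin.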